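`Clc1cccc([C:2]#[N+:6][O-:7])c1.C[C:5]1=[CH:3]C1`

Let us draw the ring of atoms in which the bonds change. It has five members, and going round it we meet C2, N6, O7, C5 and C3. Three of them come from one partner, `Clc1cccc([C:2]#[N+:6][O-:7])c1`. There C2 carries the chlorophenyl group and is drawn with a triple bond to N6, N6 bears the formal positive charge, and O7 at the end bears the formal negative one. The other two come from `C[C:5]1=[CH:3]C1`, a ring of three carbons with one double bond, in which C5 carries the methyl group and C3 carries a hydrogen.

Now the product, `C[C@@:5]12C[C@@H:3]1[C:2](c1cccc(Cl)c1)=[N:6][O:7]2`. Two bonds form: C2-C3 is a new bond between carbon atoms, and O7-C5 is a new bond that ties the oxygen to the methyl-bearing carbon. Inside the first partner, C2-N6 drops to a double bond. Inside the second, C3-C5 drops to a single bond, and the small carbon ring stays, now sharing that edge with the new heterocycle.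

What do we want to know as we walk along the path? Where does the transition state lie? How high is it? How long are the two new bonds at each place where we stop? And does the path run through in one go, or does it pause somewhere?

Two conventions go in the corner of the board, and then we set off. On the bonding side, charges are IAO charges and bond orders are Wiberg bond orders in the IAO basis. On the energy side, barriers are counted from the complex of the two partners; unless something else is named they are given in electronic energy, in the gas phase, at B3LYP-D3(BJ)/def2-SVP.

We begin at the reactant end and look at the two gaps that have to close, the one between the carbons and the one between oxygen and carbon. In the calculation, 1% into the stretch of the path in which the bonds change, the electronic energy at B3LYP-D3(BJ)/def2-SVP in the gas phase stands at 8.4 kcal/mol above the complex of the two partners; C2-C3 is 2.55 Å long (bond order 0.06), O7-C5 is 2.67 Å long (0.05).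

Next we ask for the top of the profile and for its place on the path. According to the computed path, the transition state comes at 22% of the stretch of the path in which the bonds change, and judged by how far the bond changes have come, the transition state is early. At that place we look again at the same two distances and their bond orders: 22% into the stretch of the path in which the bonds change, the electronic energy at B3LYP-D3(BJ)/def2-SVP in the gas phase stands at 12.1 kcal/mol above the complex of the two partners; C2-C3 is 2.28 Å long (bond order 0.23), O7-C5 is 2.47 Å long (0.15). For the height, then, we write down a barrier in electronic energy above the complex of the two partners at B3LYP-D3(BJ)/def2-SVP in the gas phase that comes to 12.1 kcal/mol. Beside it, on the same geometries, goes a barrier in electronic energy above the complex of the two partners at ωB97M-V/def2-TZVP//B3LYP-D3(BJ)/def2-SVP in the gas phase that comes to 14.3 kcal/mol.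

What about the shape of the whole profile? Here the path has a single stage.

How do the two new bonds fare on the way? For each of them we can ask at which place it reaches its midpoint. For the bond between the carbons, C2-C3 is half changed at 39% of the stretch of the path in which the bonds change. For the bond from oxygen, O7-C5 is half changed at 53% of that stretch.

We make a last stop beyond the top, in the middle of the stretch, and look once again at the two closing bonds and at the energy that goes with them. The optimised path has this: 50% into the stretch of the path in which the bonds change, the electronic energy at B3LYP-D3(BJ)/def2-SVP in the gas phase stands at 1.4 kcal/mol below the complex of the two partners; C2-C3 is 1.90 Å long (bond order 0.69), O7-C5 is 2.21 Å long (0.44).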